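What could the forecaster see? Only the drawn structures, the list of bonds that change, and the question. No energy, no geometry, no number of any kind. I put myself in the same seat and read the drawing.

The reactant is `C[C:5]1(N)[N:1]2O[CH:2]2[CH2:7]1`. I trace the rings. C5, N1, C2 and C7 make a ring of four atoms. N1, the oxygen and C2 make a ring of three. The two rings share one edge. C5 carries a methyl group and an amino group. The product is `C/[C:5](N)=[N:1]\O[CH:2]=[CH2:7]`, an open chain.

Now the bonds. C5-C7 breaks. C2-N1 breaks. C5-N1 rises to a double bond. C2-C7 rises to a double bond. The oxygen keeps N1 and C2 tied to each other, so the product side is one molecule. The four reacting atoms are the four-membered ring itself.

Next, the forecaster's line of thought. The forecaster reasoned, probably mistakenly since an oxaziridine's weakest bond is normally its N-O bond, that the bond shared by the two small rings was the weakest one in the molecule. It reasoned that the neighbouring oxygen, the nitrogen lone pair and the amino-bearing carbon would help that bond to stretch. That bond should therefore be greatly elongated at the saddle point. The forecaster thought that a carbon-carbon bond would need more stretching before giving way, so its elongation should be the lesser of the two. The forecaster expected the opening of two small rings to release much energy, which should pull the transition state toward the reactant side. The forecaster judged that both bonds would nonetheless be noticeably broken, so it guessed a central transition state. On the barrier, the forecaster argued that a four-centre ring opening of this type would be costly. It expected the supposedly weakest bond and the two small rings to bring that cost down.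

I commit to that picture and turn to the calculation. Geometry comes before energy. The calculation gives a saddle point with lengths of 2.24 Å for C5-C7 and 1.77 Å for C2-N1 at the transition state.

How much bonding is left there? A word on definitions: the bond orders are of Wiberg's kind, in the IAO basis and the charges are IAO charges, at B3LYP-D3(BJ)/def2-SVP on the data set's geometries. The calculation gives a bond order of 0.30 for C5-C7 at the transition state and a bond order of 0.45 for C2-N1. The two bonds that turn double show a bond order of 1.26 for C2-C7 and a bond order of 1.06 for C5-N1. On the shares of change: C5-C7 has made 69% of its change in bond order, and C2-N1 has made 54% of its change in bond order. On the average: the two breaking bonds have made 62% of their change in bond order on average.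

Where does the charge sit in the four-membered ring? The calculation gives C7 with a charge of -0.56 e and C5 with a charge of 0.38 e.

Now I need energies. The convention: unless something else is named, an energy here is an electronic energy at B3LYP-D3/TZVP in the gas phase, and a barrier is counted from the reactant as the data set optimised it on its own. Bond orders and charges are ours, at B3LYP-D3(BJ)/def2-SVP on the geometries of the RGD1 data set; the energies are that set's own, at B3LYP-D3/TZVP; the set assigned the saddle point to this reaction with a trained classifier, and it reports no path followed from it at a DFT level. The data set lists this step in the opposite direction: the side told here as the reactant is the one that it lists as the product, and the barrier told here is counted from the data set's own energies of the saddle point and of that side.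

How high is the climb? The calculation gives a barrier of 51.8 kcal/mol in electronic energy at B3LYP-D3/TZVP in the gas phase (above the reactant as the data set optimised it on its own). For the two sides set against each other, the calculation gives a reaction energy in electronic energy at B3LYP-D3/TZVP in the gas phase (between the molecules of the two sides, each as the data set optimised it on its own) that comes to -26.1 kcal/mol. For the way back, the calculation gives a 77.9 kcal/mol reverse barrier in electronic energy at B3LYP-D3/TZVP in the gas phase (above the product as the data set optimised it on its own).

I go through the verdicts one at a time. On the carbon-carbon bond: the blind forecast of 1.95 Å for C5-C7 at the transition state was 0.29 Å too short. On the carbon-nitrogen bond: the forecast of 2.15 Å for C2-N1 was 0.38 Å too long. On the position of the saddle point: the blind forecast that the transition state would be central does not hold: the transition state is late. On the barrier: the blind forecast of 30.0 kcal/mol for the barrier in electronic energy at B3LYP-D3/TZVP in the gas phase (above the reactant as the data set optimised it on its own) was 21.8 kcal/mol too low.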